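What can be read off the drawings before anything is computed? Both reactants, `COC(=O)C[C@@:7]12[CH:5]=[CH:3][C@@H:2](O1)[C:6](C(F)(F)F)=[C:1]2C(F)(F)F` and `FC(F)(F)[C:6]1=[C:1](C(F)(F)F)[C@@:7]2(c3ccco3)[CH:5]=[CH:3][C@@H:2]1O2`, are the same bicycle, with an oxygen bridge between C7 and C2. One side has a double bond between C3 and C5, the other a double bond between C6 and C1. C1 and C6 each carry a trifluoromethyl group, and C2 carries a hydrogen. C7 carries the group that varies. In the (methoxycarbonyl)methyl member a methylene stands between C7 and the ester group, and in the 2-furyl member a furan ring is bonded directly to C7. Which bonds must go? C7-C1 and C2-C6 break, and the step leaves a furan and an alkyne with two trifluoromethyl groups. The change therefore sits on an atom that loses a bond.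

What would one expect from this? The forecaster reasoned that C7 would flatten on the way to the transition state. It reasoned that a group able to conjugate with the forming furan ring should then gain stabilization. The methylene was thought to insulate the ester group from C7, and the forecaster expected that group to act like a plain alkyl group. The forecaster pictured the two rings of the 2-furyl member sharing their pi systems, with the overlap expected to be partial at the transition state. The forecaster concluded that the 2-furyl member should have the lower barrier. It guessed the size of the gap as well.

The level is ωB97M-V/def2-TZVP//B3LYP-D3(BJ)/def2-SVP in the gas phase and the energies are given in electronic energy, unless something else is named; a barrier is counted from the reactant at its lowest located minimum. The blind forecast that the 2-furyl member would have the lower barrier holds: the barrier in electronic energy above the reactant at its lowest located minimum at ωB97M-V/def2-TZVP//B3LYP-D3(BJ)/def2-SVP in the gas phase for the 2-furyl member, 35.5 kcal/mol, is lower than that for the (methoxycarbonyl)methyl member, 38.2 kcal/mol. On the size of the gap, the blind forecast of 2.0 kcal/mol for the gap by which the 2-furyl member would lie below the other, both barriers taken in electronic energy above the reactant at its lowest located minimum at ωB97M-V/def2-TZVP//B3LYP-D3(BJ)/def2-SVP in the gas phase, came out 0.7 kcal/mol too small, which counts as a hit.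

What does the change on C7 do, read from one member to the other? The barrier in electronic energy above the reactant at its lowest located minimum at ωB97M-V/def2-TZVP//B3LYP-D3(BJ)/def2-SVP in the gas phase of the 2-furyl member lies 2.7 kcal/mol below that of the (methoxycarbonyl)methyl member.

For the saddle points behind those barriers, bond orders are Wiberg bond orders in the IAO basis and charges are IAO charges, at B3LYP-D3(BJ)/def2-SVP. The group stands on C7. The bond to ask about is C7-C1. How long is it in each member? C7-C1 at the transition state of the (methoxycarbonyl)methyl member, 2.27 Å, is shorter than that bond at the transition state of the 2-furyl member, 2.39 Å. And how long is C2-C6, at the bridgehead with the hydrogen? C2-C6 at the transition state of the (methoxycarbonyl)methyl member, 2.12 Å, is longer than that bond at the transition state of the 2-furyl member, 1.99 Å. Within each member, one distance stands against the other: C2-C6 at the transition state of the (methoxycarbonyl)methyl member, 2.12 Å, is shorter than C7-C1, 2.27 Å, and C7-C1 at the transition state of the 2-furyl member, 2.39 Å, is longer than C2-C6, 1.99 Å. How far has each bond come in the 2-furyl member? C7-C1 is further along than C2-C6 at the transition state of the 2-furyl member. Where do the two saddle points stand on the path from reactant to products? The transition state is late in both members.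

What of the charges on the four carbons of the two breaking bonds? The two members are about the same in the charge on C7, the charge on C2, the charge on C6 and the charge on C1, all at the transition state. Where does the step end, with the furan and the alkyne apart? The reaction energy in electronic energy between the separate, relaxed molecules of the two sides at ωB97M-V/def2-TZVP//B3LYP-D3(BJ)/def2-SVP in the gas phase for the (methoxycarbonyl)methyl member, 27.6 kcal/mol, is higher than that for the 2-furyl member, 22.9 kcal/mol. What do the barriers look like at the geometry's own level? The barrier in electronic energy above the reactant at its lowest located minimum at B3LYP-D3(BJ)/def2-SVP in the gas phase for the 2-furyl member, 27.8 kcal/mol, is lower than that for the (methoxycarbonyl)methyl member, 32.5 kcal/mol.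

And the C2-C6 distance at the transition state, does it go along with the barrier in this pair?

In this pair the lower barrier in electronic energy above the reactant at its lowest located minimum at ωB97M-V/def2-TZVP//B3LYP-D3(BJ)/def2-SVP in the gas phase goes with the shorter C2-C6 distance at the transition state.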